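Exam question: for the step `O=[C:2](O)[CH2:5]/[N:6]=[N:7]\[H]>>[N-:7]=[N+:6]=[CH2:5].O=[CH:2]O`, how high is the barrier, how long are the changing bonds at the transition state, and what does that transition state look like?

The forecaster had the structures, the list of bonds that change, the level and the medium in front of it, and no number of the calculation. In the reactant, C5 is bonded to the carboxyl carbon C2 and to N6, N6 is double-bonded to N7, and N7 carries H7. On the product side stand `[CH2:5]=[N+:6]=[N-:7]` and `O=[CH:2]O`. Reading the two sides against each other, C2-H7 forms, N7-H7 breaks and C5-C2 breaks. The reacting atoms H7, N7, N6, C5 and C2 make up a ring of five atoms at the transition state.

The forecaster reasoned that a ring of this size would force a bent hydrogen transfer and that the barrier would stand above that of an ordinary six-centre fragmentation. It judged that the step would be about thermoneutral or mildly endothermic, and it concluded that the transition state should lie near the middle of the path. The forecaster thought that C2 could accept the hydrogen and that H7 would be fairly acidic, but it reasoned that the concerted reorganisation in this ring would outweigh such help. The forecaster inferred a figure for the barrier from these points. A roughly synchronous transfer should put H7 about midway between N7 and C2, with N7-H7 stretched and C2-H7 still long. The forecaster concluded that the transition state would be central.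

Now the energy. What follows is electronic energy at ωB97M-V/def2-TZVP on geometries from B3LYP-D3(BJ)/def2-SVP in the gas phase wherever nothing else is named, with each barrier counted from the minimum at the reactant end of the path. For the fragmentation of `[H]/N=N\CC(=O)O`, the calculation gives a barrier in electronic energy above the minimum at the reactant end of the path at ωB97M-V/def2-TZVP//B3LYP-D3(BJ)/def2-SVP in the gas phase that comes to 55.7 kcal/mol. The blind forecast of 38.0 kcal/mol for the barrier in electronic energy above the minimum at the reactant end of the path at ωB97M-V/def2-TZVP//B3LYP-D3(BJ)/def2-SVP in the gas phase was 17.7 kcal/mol too low. The step as a whole carries a 14.8 kcal/mol reaction energy in electronic energy between the minima at the two ends of the path at ωB97M-V/def2-TZVP//B3LYP-D3(BJ)/def2-SVP in the gas phase. At this level, the step is more endothermic than the forecaster guessed.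

The saddle point has a single imaginary frequency of 561i cm-1, and the path runs in one stage. Which bond carries that mode? Of the stretching of the three forming and breaking bonds in the imaginary mode, N7-H7 makes up 65%. Of the stretching of the three forming and breaking bonds in the imaginary mode, C2-H7 makes up 26%. Of the stretching of the three forming and breaking bonds in the imaginary mode, C5-C2 makes up 9%.

Turning to the geometry, the new bond to H7 shows a C2-H7 distance of 1.25 Å at the transition state. The forecast of 1.45 Å for C2-H7 was 0.20 Å too long. The path then ends with a C2-H7 distance of 1.12 Å at the product end of the path. On the other side of H7, the path opens with an N7-H7 distance of 1.05 Å at the reactant end of the path, and the saddle point shows an N7-H7 distance of 1.67 Å at the transition state. The forecast of 1.30 Å for N7-H7 was 0.37 Å too short. The carbon-carbon bond opens with a C5-C2 distance of 1.54 Å at the reactant end of the path and stands at a C5-C2 distance of 1.75 Å at the transition state.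

Charges and bond orders come next. Charges are IAO charges and bond orders are Wiberg bond orders in the IAO basis, at B3LYP-D3(BJ)/def2-SVP. The charge on the migrating atom passes from 0.20 e on H7 at the reactant end of the path to 0.05 e on H7 at the transition state. The atom receiving it goes from 0.53 e on C2 at the reactant end of the path to 0.38 e on C2 at the transition state. At the saddle point the three forming and breaking bonds show a bond order of 0.63 for C2-H7, a bond order of 0.25 for N7-H7 and a bond order of 0.65 for C5-C2. Along the chain of heavy atoms stand a bond order of 2.31 for N6-N7 and a bond order of 1.08 for C5-N6.

How far has each bond come? For the transfer of H7, C2-H7 has made 71% of its change in bond order, and N7-H7 has made 72% of its change in bond order. For the cleavage, C5-C2 has made 31% of its change in bond order. In terms of timing, along the path N7-H7 and C2-H7 change together, and along the path N7-H7 changes before C5-C2. The step has a synchronicity of 0.77 at the transition state. As for the saddle point as a whole, the three forming and breaking bonds have made 58% of their change in bond order on average at the transition state. The blind forecast that the transition state would be central holds: the transition state is central.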